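Put this step on the board and read it with me: `c1cncc(/[C:9](=[CH:3]\COC[CH:5]=[CH2:1])[CH:8]=[CH2:4])c1>>c1cncc([C:9]2=[CH:8][CH2:4][CH2:1][C@@H:5]3COC[C@@H:3]32)c1`.

The forecaster reasoned at first sight that C4, C8, C9 and C3 would act as the diene. It reasoned that the terminal alkene carbons C5 and C1 would be its partner.

As drawn, from left to right, this step is an intramolecular Diels-Alder reaction.

Now read the structures for yourself. What is joined to what? C3 and C9 share a double bond, and so do C8 and C4, while C9 also carries the pyridyl ring. From C3 an arm runs through a methylene, an oxygen and a second methylene to C5, and C5 is double-bonded to C1. Two bonds form, C3-C5 and C4-C1. The first of these closes a five-membered ring that holds the oxygen, and the second closes a six-membered ring. C3-C9, C8-C4 and C5-C1 each drop to a single bond, and C9-C8 rises to a double bond.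

How high should the climb be? The forecaster reasoned that neither partner was electronically activated. It thought the pyridyl ring would lower the frontier orbitals of the diene only mildly, since it did not sit on a terminal carbon. It noted that the alkene carried no electron-withdrawing group, and it concluded that the barrier should be that of a thermal, non-polar reaction. The tether was expected to help a little through preorganization, but freezing the flexible ether arm was expected to cost entropy.

What about the two new bonds? The forecaster judged C3 to be the encumbered diene carbon and C5 the substituted end of the alkene. It reasoned that C3-C5 should therefore be the longer and less developed bond, though the short tether should limit how far apart those atoms could stay. C4-C1, joining two bare methylene ends, should be somewhat shorter. From these distances the forecaster concluded that the transition state would be central.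

Now to the calculation. Before any energy, fix the ground: the setting, unless another is named: free energy (low modes after Grimme, 1 M), PBE0-D3(BJ)/def2-SVP//B3LYP-D3(BJ)/def2-SVP, the gas phase, with a barrier measured from the reactant at its lowest located minimum. For this step the calculation gives a barrier of 21.3 kcal/mol in free energy (low modes after Grimme, 1 M) above the reactant at its lowest located minimum at PBE0-D3(BJ)/def2-SVP//B3LYP-D3(BJ)/def2-SVP in the gas phase. The blind forecast of 29.0 kcal/mol for the barrier in free energy (low modes after Grimme, 1 M) above the reactant at its lowest located minimum at PBE0-D3(BJ)/def2-SVP//B3LYP-D3(BJ)/def2-SVP in the gas phase was 7.7 kcal/mol too high. And the whole step, from start to finish? It comes out with a reaction energy that comes to -44.7 kcal/mol in free energy (low modes after Grimme, 1 M) between the reactant and the product, each at its lowest located minimum at PBE0-D3(BJ)/def2-SVP//B3LYP-D3(BJ)/def2-SVP in the gas phase.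

What kind of saddle point are you looking at? The calculation has a single imaginary frequency of 488i cm-1, and the path runs in one stage. The ring fusion at the saddle point is cis.

Start with the bond that closes the ether ring. The optimised structure has a C3-C5 distance of 2.33 Å at the transition state. The forecast of 2.30 Å for C3-C5 was 0.03 Å too short, which counts as a hit. Then comes a C3-C5 distance of 1.55 Å at the product end of the path.

Turn now to the bond between the two methylene ends, where the same structure has a C4-C1 distance of 2.19 Å at the transition state. The forecast of 2.20 Å for C4-C1 was 0.01 Å too long, which counts as a hit. Set the two side by side: C4-C1 at the transition state, 2.19 Å, is shorter than C3-C5, 2.33 Å. The same path then brings a C4-C1 distance of 1.53 Å at the product end of the path.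

For the next question you need a convention: bond orders are Wiberg bond orders in the IAO basis and charges are IAO charges, at B3LYP-D3(BJ)/def2-SVP. How far, then, have the bonds come? The two new bonds show a bond order of 0.31 for C3-C5 at the transition state and a bond order of 0.39 for C4-C1. Measured against their whole change, C3-C5 has made 31% of its change in bond order, and C4-C1 has made 38% of its change in bond order. The bonds of the old diene chain carry a bond order of 1.33 for C9-C8, a bond order of 1.46 for C3-C9 and a bond order of 1.50 for C8-C4. The alkene pair shows a bond order of 1.53 for C5-C1.

And the motion across the saddle? Of the stretching of the two forming bonds in the imaginary mode, C3-C5 makes up 38%, and of the stretching of the two forming bonds in the imaginary mode, C4-C1 makes up 62%.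

That leaves the position of the saddle point on the path. On average the two forming bonds stand at 35% of their change in bond order at the transition state, with a synchronicity of 0.89 at the transition state. The blind forecast that the transition state would be central does not hold: the transition state is early. For steps of this kind the more reliable ωB97M-V/def2-TZVP puts the barrier about 7 kcal/mol higher than PBE0-D3(BJ)/def2-SVP does. For steps of this kind ωB97M-V/def2-TZVP puts the reaction energy about 7 kcal/mol higher than PBE0-D3(BJ)/def2-SVP does, which would make it about -38 kcal/mol in free energy for this step.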